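The two starting molecules can be read directly from their drawings. In the diene `CCC[C:2]([CH:9]=[CH2:1])=[CH2:8]`, the inner carbon C2 bears a propyl group, the inner carbon C9 bears hydrogen, and C1 and C8 are the two methylene ends. In the dienophile `CO/[CH:3]=[CH:5]/C#N`, C3 bears a methoxy group and C5 bears a cyano group, and these two carbons share the double bond that reacts.

Each methylene end can bond to either dienophile carbon, and this gives two pairings. The para pairing is drawn as `CCC[C:2]([CH:9]=[CH2:1])=[CH2:8].CO/[CH:3]=[CH:5]/C#N>>CCC[C:2]1=[CH:9][CH2:1][C@H:5](C#N)[C@@H:3](OC)[CH2:8]1`. Here two bonds form, C1-C5 and C8-C3, and a ring of six atoms closes with C5 opposite C2, so the cyano group stands across the ring from the propyl group. The meta pairing is drawn as `CCC[C:2]([CH:9]=[CH2:1])=[CH2:8].CO/[CH:3]=[CH:5]/C#N>>CCC[C:2]1=[CH:9][CH2:1][C@H:3](OC)[C@@H:5](C#N)[CH2:8]1`. Here C1-C3 and C8-C5 form, and only C8 separates C5 from C2. On all four paths C9-C2 rises to a double bond, and C1-C9, C2-C8 and C5-C3 drop to single bonds. Each pairing also comes in an endo and an exo form, named for the cyano group. The two forms make the same bonds, and their products are drawn with opposite configuration at both C3 and C5. These are mirror images, and the hand drawn is arbitrary, since each path gives both enantiomers.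

The open questions are these. What are the lengths of the two new bonds at each transition state? How far has each bond come there? How high does each transition state lie?

For the progress of the bonds, the bond orders are of Wiberg's kind, in the IAO basis, at B3LYP-D3(BJ)/def2-SVP. The exo para path joins C1 to C5 and C8 to C3. C8-C3 at the transition state of the exo para path, 2.08 Å, is shorter than C1-C5, 2.34 Å. In bond order, C1-C5 has made 34% of its change in bond order at the transition state of the exo para path, and C8-C3 has made 46% of its change in bond order.

The endo meta path joins C1 to C3 and C8 to C5. C1-C3 at the transition state of the endo meta path, 2.16 Å, is shorter than C8-C5, 2.27 Å. In bond order, C1-C3 has made 41% of its change in bond order at the transition state of the endo meta path, and C8-C5 has made 36% of its change in bond order.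

The endo para path makes the bonds of the exo para path. C1-C5 at the transition state of the endo para path, 2.27 Å, is longer than C8-C3, 2.14 Å. In bond order, C1-C5 has made 36% of its change in bond order at the transition state of the endo para path, and C8-C3 has made 43% of its change in bond order.

The exo meta path makes the bonds of the endo meta path. C1-C3 at the transition state of the exo meta path, 2.11 Å, is shorter than C8-C5, 2.31 Å. In bond order, C1-C3 has made 43% of its change in bond order at the transition state of the exo meta path, and C8-C5 has made 35% of its change in bond order.

The barriers come next, and unless something else is named, an energy here is an electronic energy at ωB97M-V/def2-TZVP on geometries from B3LYP-D3(BJ)/def2-SVP in the gas phase and a barrier is counted from the separated molecules. The exo para path has a barrier of 25.2 kcal/mol in electronic energy above the separated molecules at ωB97M-V/def2-TZVP//B3LYP-D3(BJ)/def2-SVP in the gas phase on the exo para path. The endo meta path shows a barrier of 26.6 kcal/mol in electronic energy above the separated molecules at ωB97M-V/def2-TZVP//B3LYP-D3(BJ)/def2-SVP in the gas phase on the endo meta path. The endo para path comes to a barrier of 26.4 kcal/mol in electronic energy above the separated molecules at ωB97M-V/def2-TZVP//B3LYP-D3(BJ)/def2-SVP in the gas phase on the endo para path. The exo meta path has a barrier of 25.8 kcal/mol in electronic energy above the separated molecules at ωB97M-V/def2-TZVP//B3LYP-D3(BJ)/def2-SVP in the gas phase on the exo meta path.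

Between the two exo paths, the barrier in electronic energy above the separated molecules at ωB97M-V/def2-TZVP//B3LYP-D3(BJ)/def2-SVP in the gas phase of the exo meta path and that of the exo para path lie 0.6 kcal/mol apart, which counts as about the same. The exo para path and the exo meta path lie too close to name a winner. For the two endo paths, the barrier in electronic energy above the separated molecules at ωB97M-V/def2-TZVP//B3LYP-D3(BJ)/def2-SVP in the gas phase on the endo para path, 26.4 kcal/mol, and that on the endo meta path, 26.6 kcal/mol, are about the same. Keeping the para pairing and turning from endo to exo, from the endo para path to the exo para path the barrier in electronic energy above the separated molecules at ωB97M-V/def2-TZVP//B3LYP-D3(BJ)/def2-SVP in the gas phase goes down by 1.2 kcal/mol, from 26.4 kcal/mol to 25.2 kcal/mol. With both the pairing and the orientation changed, from the endo meta path to the exo para path the barrier in electronic energy above the separated molecules at ωB97M-V/def2-TZVP//B3LYP-D3(BJ)/def2-SVP in the gas phase goes down by 1.4 kcal/mol, from 26.6 kcal/mol to 25.2 kcal/mol. The four barriers cover a range of 1.4 kcal/mol between the lowest and the highest value of the barrier in electronic energy above the separated molecules at ωB97M-V/def2-TZVP//B3LYP-D3(BJ)/def2-SVP in the gas phase in the series.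

Where along its path does each transition state stand? The transition state of the exo para path is central, and the transition state of the endo para path is early. Likewise, the transition state of the endo meta path is early, and the transition state of the exo meta path is early.

What remains is the energy of the products. In rising order of the reaction energy in electronic energy between the separate, relaxed molecules of the two sides at ωB97M-V/def2-TZVP//B3LYP-D3(BJ)/def2-SVP in the gas phase: the endo para path, -42.5 kcal/mol, and the exo para path, -42.5 kcal/mol, and the endo meta path, -42.1 kcal/mol, and the exo meta path, -42.1 kcal/mol, about the same.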